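`C[C:3](=[O:6])[N:8](c1cccnc1)[SiH3:4]`

I start with what is drawn. N8 carries three groups: the silyl group, a pyridyl ring and the carbonyl carbon C3. C3 carries a methyl group and a double bond to O6. The silicon atom Si4 has three hydrogens and one bond to N8. The pyridyl ring has six ring atoms, and one of them is a nitrogen without a label.

Here is the reaction as drawn: `C[C:3](=[O:6])[N:8](c1cccnc1)[SiH3:4]>>C/[C:3]([O:6][SiH3:4])=[N:8]\c1cccnc1`. As drawn, from left to right, this step is a 1,3-shift of a silyl group from nitrogen to oxygen.

I read off the changes. Si4-O6 forms. Si4-N8 breaks. N8-C3 rises to a double bond. C3-O6 drops to a single bond.

What would one expect from these structures alone? The forecaster pictured a four-membered cyclic arrangement with silicon attached to N8 and O6 at once. No intermediate was expected, and the path should run through a single transition state in one stage. The forecaster reasoned that silicon would tolerate a fifth contact. The forecaster thought that the methyl group would keep O6 basic enough to attach to silicon early. Si4-O6 should therefore begin to change before Si4-N8 lengthens in response. The forecaster judged that an exchange of this kind should put the transition state at the centre of the path. The forecaster argued that the pyridyl ring would weaken the hold of N8 on silicon. The forecaster reasoned that the four-membered geometry and a partial loss of amide conjugation would fix the height of the barrier.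

I turn to the calculation. Unless something else is named, an energy here is an electronic energy at B3LYP-D3(BJ)/def2-SVP in the gas phase, and a barrier is counted from the minimum at the reactant end of the path. By bond order is meant the Wiberg bond order in the IAO basis, by charge the IAO charge.

Does the path have stages? The blind forecast that the path would run in one stage holds: the path has a single stage.

I fix my eye on Si4 and its two neighbours, O6 and N8. 24% into the stretch of the path in which the bonds change, the electronic energy at B3LYP-D3(BJ)/def2-SVP in the gas phase stands at 6.6 kcal/mol above the minimum at the reactant end of the path; Si4-O6 is 2.13 Å long (bond order 0.24), Si4-N8 is 1.90 Å long (0.66).

Where does the transition state lie? The transition state lies at 45% of the stretch of the path in which the bonds change. The blind forecast that the transition state would be central holds: the two forming and breaking bonds have made 52% of their change in bond order at the transition state, on average: by that measure (under 40% early, over 60% late) it is central; where it lies on the way, in per cent of the stretch, is another measure.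

Do Si4-O6 and Si4-N8 change together or one after the other? The blind forecast that Si4-O6 would change before Si4-N8 along the path stays open: the calculation does not settle it.

I note that and move on. How high is the climb? The climb comes out as a barrier of 10.6 kcal/mol in electronic energy above the minimum at the reactant end of the path at ωB97M-V/def2-TZVP//B3LYP-D3(BJ)/def2-SVP in the gas phase. Right beside it stands a barrier of 12.0 kcal/mol in electronic energy above the minimum at the reactant end of the path at B3LYP-D3(BJ)/def2-SVP in the gas phase. The blind forecast of 24.0 kcal/mol for the barrier in electronic energy above the minimum at the reactant end of the path at B3LYP-D3(BJ)/def2-SVP in the gas phase was 12.0 kcal/mol too high.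

I stay on the path and read Si4-O6 and Si4-N8 once more. 75% into the stretch of the path in which the bonds change, the electronic energy at B3LYP-D3(BJ)/def2-SVP in the gas phase stands at 6.6 kcal/mol above the minimum at the reactant end of the path; Si4-O6 is 1.77 Å long (bond order 0.65), Si4-N8 is 2.33 Å long (0.20). At 75% of that stretch the path is not yet at its end: the energy there lies 4.5 kcal/mol above the minimum at the product end of the path. The calculation gives a 2.1 kcal/mol reaction energy in electronic energy between the minima at the two ends of the path at B3LYP-D3(BJ)/def2-SVP in the gas phase.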